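`CC(C)(C)/[N:4]=[C:9](\C)[N:2](C)[C:1](C)=O`

You have one bond to make, C1-N4, and one to break, C1-N2; here they are in the reaction as drawn: `CC(C)(C)/[N:4]=[C:9](\C)[N:2](C)[C:1](C)=O>>CC(C)(C)[N:4]([C:1](C)=O)/[C:9](C)=[N:2]/C`. The step drawn here, read from left to right, is a 1,3-shift of an acyl group between the two nitrogens of an amidine.

What is the starting molecule? It is an amidine that carries an acetyl group: C9 bears a methyl group, a double bond to N4 and a single bond to N2. What sits on the two nitrogens? N4 bears a tert-butyl group, and beyond that only its bond to C9, so it has no acyl group in the reactant. N2 bears three carbons: C9, a methyl group and C1. And C1 itself? It is the carbonyl carbon of the acetyl group, with its oxygen and its methyl group, and its one bond to nitrogen runs to N2.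

Which atoms carry the changes? Four of them: C1, N2, C9 and N4, and in the reactant they run in a chain from C1 through N2 and C9 to N4. What else has to change, beyond the two bonds you began with? Two bonds inside the amidine: N2-C9 rises to a double bond and C9-N4 drops to a single bond. C1 keeps its oxygen and its methyl group, C9 keeps its methyl group, and no hydrogen moves. Both sides contain the same atoms, so the two molecules are isomers.

What is new in the product? N4 now bears the acetyl group as well as its tert-butyl group and C9, and N2, with its methyl group, is doubly bonded to C9.

Electronic energies in the gas phase, barriers from the reactant at its lowest located minimum; both levels on geometries from B3LYP-D3(BJ)/def2-SVP. From B3LYP-D3(BJ)/def2-SVP to B3LYP-D3(BJ)/def2-TZVP this step's barrier goes from 26.4 kcal/mol to 27.1 kcal/mol: by +0.7 kcal/mol. Its class, 51 steps computed alike, has a median of +0.2 kcal/mol for that change, with eight of ten from -0.3 kcal/mol to +1.0 kcal/mol: this step lies inside that span. Between B3LYP-D3(BJ)/def2-SVP and B3LYP-D3(BJ)/def2-TZVP the class's median move is small, +0.2 kcal/mol: on a next step of this class computed alike it is the allowance that counts: 0.8 kcal/mol around the barrier at B3LYP-D3(BJ)/def2-SVP with the median added, as in eight of ten or more of these steps. This step's own sum, 26.6 kcal/mol, misses its barrier at B3LYP-D3(BJ)/def2-TZVP by 0.5 kcal/mol: within the allowance; without the median added the miss is 0.7 kcal/mol; this step is itself among the 51 steps counted.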